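`COC(=O)[C:8](C)=[N+:2]=[N-:1].N#C[C:3]#[CH:7]>>COC(=O)[C@@:8]1(C)[N:2]=[N:1][C:3](C#N)=[CH:7]1`

`COC(=O)[C:8](C)=[N+:2]=[N-:1].Cl[C:3]#[CH:7]>>COC(=O)[C@:8]1(C)[N:2]=[N:1][C:3](Cl)=[CH:7]1`

The two reactions shown share their class: either one, taken from left to right as drawn, is a 1,3-dipolar cycloaddition of a diazo compound to an alkyne.

The cyano member and the chloro member share their diazo compound on the left-hand side: C8 carries a methyl group and a methyl ester group and stands at one end of the chain C8, N2, N1, with a formal positive charge on N2 and a formal negative charge on N1. The second molecule on the left-hand side is an alkyne, with the triple bond C7-C3 and a hydrogen on C7. The right-hand side of each reaction holds one molecule, with a five-membered ring of C8, N2, N1, C3 and C7. Two bonds form, C8-C7 and N1-C3. C8-N2 drops to a single bond, and C7-C3 drops to a double bond. The formal charges on N2 and N1 are gone. The one group that is changed is the substituent on C3: a cyano group in the cyano member, a chlorine atom in the chloro member. On the left-hand side this group sits directly on C3, an atom whose bonds change. On the right-hand side it sits on the same atom, now a ring member bonded to N1 and C7.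

At neither level is a structure relaxed again: reactants and products stand as optimised at B3LYP-D3(BJ)/def2-SVP; right-hand side less left-hand side, taken between the separate, relaxed molecules of the two sides: that is either member's reaction energy; the reaction energies compared are electronic ones, for the gas phase; which member has the lower, that is the more negative, reaction energy is said only for differences above 1.0 kcal/mol.

The cyano member's reaction energy at B3LYP/def2-SVP amounts to -36.9 kcal/mol, the chloro member's to -43.8 kcal/mol, so that the chloro member lies 6.9 kcal/mol lower.

The cyano member has a reaction energy of -43.3 kcal/mol at B3LYP-D3(BJ)/def2-SVP, the chloro member one of -50.4 kcal/mol; the difference comes to 7.1 kcal/mol, and the lower value belongs to the chloro member.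

The difference, the chloro member's reaction energy less the cyano member's, is what a formal exchange would cost or give: the chloro member's reaction forwards together with the cyano member's backwards.

Between B3LYP/def2-SVP and B3LYP-D3(BJ)/def2-SVP the shifts in reaction energy are -6.4 kcal/mol for the cyano member, -6.6 kcal/mol for the chloro member; the difference between the two changes by 0.2 kcal/mol, from -6.9 kcal/mol to -7.1 kcal/mol.

Within the class (566 counted pairs from 491 reactions), 0.8 kcal/mol is the median size of a difference's change, 6.8 kcal/mol that of a reaction energy's shift; in eight pairs out of ten the change is 1.6 kcal/mol or less; of 415 pairs with a lower member at B3LYP/def2-SVP, that member is still the lower at B3LYP-D3(BJ)/def2-SVP in 372, the other one in 7, and the call is too close in 36; this pair was itself counted for the class.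

If a pair is a new one of this class, no correction is applied: the difference at B3LYP/def2-SVP is taken over at B3LYP-D3(BJ)/def2-SVP, and eight times out of ten that misses by 1.6 kcal/mol or less; in 372 of the 415 ranked pairs the lower member stays the same; one reaction energy alone shifts by 6.8 kcal/mol in the median, at least double the 0.8 kcal/mol of a difference; the accuracy of either level is not what these counts test.

This pair: a change of 0.2 kcal/mol in the difference, within the 1.6 kcal/mol that covers eight pairs in ten; the chloro member stays the lower member, at B3LYP/def2-SVP and at B3LYP-D3(BJ)/def2-SVP.

How often such an estimate holds was counted on some computed cases of the class; for further cases it may hold less often.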